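`C[C:5]1=[C:8](c2ncco2)[CH2:2][C:9](=[O:3])[CH2:4]1>>C[C:5]([C:8](c1ncco1)=[CH2:2])=[CH2:4].[C-:9]#[O+:3]`

`C[C:5]1=[C:8](C)[CH2:2][C:9](=[O:3])[CH2:4]1>>C[C:5]([C:8](C)=[CH2:2])=[CH2:4].[C-:9]#[O+:3]`

The pair shown is made of two reactions of a single class: from left to right as drawn, a cheletropic loss of carbon monoxide from a cyclic ketone to a diene each time.

The single change between the two reactions stands on C8: the oxazol-2-yl member carries an oxazol-2-yl group there, the methyl member a methyl group. The left-hand side of each member is one molecule, a five-membered cyclic ketone whose ring also holds a carbon-carbon double bond. The right-hand side of each member is two molecules, an open-chain diene and carbon monoxide. In both members C2-C9 and C4-C9 break, so the ring is gone and C9 and O3 make up a molecule of their own. The right-hand side has two carbon-carbon double bonds that the left-hand side lacks: C2-C8 rises to a double bond, and C5-C4 rises to a double bond. The ring double bond C8-C5 drops to a single bond, and C9-O3, drawn double in the ketone, is drawn triple in carbon monoxide. On the left-hand side the changed group sits on C8, an atom whose own bonds to C2 and C5 change. C8 has no bond to C9: it lies two bonds from C9 through C2, and two bonds from C4 through C5. On the right-hand side the group sits on the same atom, an inner carbon of the diene, doubly bonded to C2 and singly bonded to C5.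

Which member has the lower, that is the more negative, reaction energy is said only for differences above 1.0 kcal/mol; reactants and products keep the structures optimised at B3LYP-D3(BJ)/def2-SVP, where their harmonic frequencies are computed as well; the four reaction energies are computed at B3LYP-D3(BJ)/def2-SVP for the gas phase; right-hand side less left-hand side, taken between the separate, relaxed molecules of the two sides: that is either member's reaction energy; in the zero-point-corrected energy each molecule's electronic energy is raised by the zero-point energy of its harmonic vibrations. The oxazol-2-yl member's reaction energy in electronic energy amounts to 35.8 kcal/mol, the methyl member's to 31.6 kcal/mol: a difference of 4.2 kcal/mol, and the methyl member lies lower. For the reaction energy in the zero-point-corrected energy the calculation returns 32.0 kcal/mol for the oxazol-2-yl member and 28.2 kcal/mol for the methyl member; the difference comes to 3.8 kcal/mol, and the lower value belongs to the methyl member. The methyl member's reaction energy less the oxazol-2-yl member's equals the energy of an exchange on paper, in which the methyl member's reaction runs forwards and the oxazol-2-yl member's backwards. Between electronic energy and the zero-point-corrected energy the shifts in reaction energy are -3.8 kcal/mol for the oxazol-2-yl member, -3.4 kcal/mol for the methyl member; with its sign, the difference is -4.2 kcal/mol before and -3.8 kcal/mol after the change, 0.4 kcal/mol apart. For 320 pairs from 264 reactions of the class, this change of the kind of energy shifts a reaction energy by 4.1 kcal/mol and the difference within a pair by 0.1 kcal/mol, median sizes; in eight pairs out of ten the difference changes by at most 0.3 kcal/mol; a lower member can be named in electronic energy in 192 pairs: in the zero-point-corrected energy the same member is lower in 178, the other in none, and the call is too close in 14; that count includes this pair. Given a further pair from this class, the difference in the zero-point-corrected energy can be put equal to the one in electronic energy, a rule that is off by 0.3 kcal/mol or less eight times out of ten; the lower member stays the lower in 178 of 192 pairs that can be ranked; for a single reaction energy the median shift is 4.1 kcal/mol, two times the difference's 0.1 kcal/mol or more; what is measured is the change of the kind of energy, not the error of the harmonic treatment. In this pair the difference changes by 0.4 kcal/mol, outside the rule's 0.3 kcal/mol; in electronic energy as in the zero-point-corrected energy, the lower reaction energy belongs to the methyl member.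

How often such an estimate holds was counted on some computed cases of the class; for further cases it may hold less often.

With the geometries unchanged, a better level, ωB97M-V/def2-TZVP, gives electronic reaction energies of +29.1 kcal/mol for the oxazol-2-yl member and +26.0 kcal/mol for the methyl member.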